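The forecaster could see the structures, the bonds that change, the level and the medium, but it could see no number of the calculation. The reaction as drawn runs `F/[CH:4]=[CH:6]/[CH:2]=[CH2:5].O=C1NC(=O)[CH:3]=[CH:8]1>>O=C1NC(=O)[C@@H:3]2[C@@H:4](F)[CH:6]=[CH:2][CH2:5][C@H:8]12`. As drawn, from left to right, this step is a Diels-Alder reaction. Partner A is `[CH2:5]=[CH:2]/[CH:6]=[CH:4]/F`, which bears C2, C4, C5 and C6, and partner B is `O=C1[CH:8]=[CH:3]C(=O)N1`, which bears C3 and C8. In the drawing, partner A is an open chain of four carbons, C5, C2, C6 and C4, with fluorine on C4. Partner B is a five-membered ring in which C3 and C8 are joined by a double bond, each of them is bonded to a carbonyl carbon, and a nitrogen bearing hydrogen links the two carbonyl carbons. Two bonds form, C5-C8 and C4-C3, and a six-membered ring closes. C2-C6 rises to a double bond, while C5-C2, C6-C4 and C8-C3 each drop to a single bond.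

The forecaster reasoned that partner A should be the electron-rich side, with the two carbonyl groups of partner B conjugated to its reacting double bond. It reasoned that the fluorine on C4 should perturb the diene orbitals only slightly and mainly introduce asymmetry. The forecaster expected C4-C3 to be longer than C5-C8 at the transition state, since C4 should be the more encumbered carbon. The forecaster judged the barrier by what a diene of this sort should show with partner B. The forecaster reasoned that an exothermic reaction with fairly early bond formation should pass through an early transition state.

The calculation takes up the height of the step. Here the level is ωB97M-V/def2-TZVP//B3LYP-D3(BJ)/def2-SVP in the gas phase, energies are told in electronic energy and a barrier is measured from the separated molecules, save where something else is named. The transition state computed for this step is the exo one; the endo one lies lower in energy. On the geometries optimised at B3LYP-D3(BJ)/def2-SVP, the saddle point's and those of the minima on both sides, the barrier in electronic energy above the separated molecules in the gas phase comes to 9.2 kcal/mol at B3LYP-D3(BJ)/def2-SVP, 18.4 kcal/mol at B3LYP/6-31G(d), 13.0 kcal/mol at B3LYP-D3(BJ)/def2-TZVP, 13.2 kcal/mol at M06-2X/6-311+G(d,p) and 15.9 kcal/mol at ωB97M-V/def2-TZVP. The blind forecast of 19.0 kcal/mol for the barrier in electronic energy above the separated molecules at ωB97M-V/def2-TZVP//B3LYP-D3(BJ)/def2-SVP in the gas phase proved 3.1 kcal/mol too high. The path has a single stage. Past the saddle point the path ends at a reaction energy that comes to -48.5 kcal/mol between the separate, relaxed molecules of the two sides, in electronic energy at ωB97M-V/def2-TZVP//B3LYP-D3(BJ)/def2-SVP in the gas phase.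

The energy at the saddle point can also be split by partner. Partner A carries an electronic distortion energy of partner A of 17.8 kcal/mol at B3LYP-D3(BJ)/def2-SVP in the gas phase. Partner B carries an electronic distortion energy of partner B of 8.2 kcal/mol at B3LYP-D3(BJ)/def2-SVP in the gas phase. Opposite these two stands an electronic interaction energy of -16.7 kcal/mol between the two distorted partners at the transition state at B3LYP-D3(BJ)/def2-SVP in the gas phase. For the frontier orbitals, the gap from the HOMO of partner B to the LUMO of partner A at B3LYP-D3(BJ)/def2-SVP, 6.7 eV, is larger than the gap from the HOMO of partner A to the LUMO of partner B at B3LYP-D3(BJ)/def2-SVP, 3.6 eV.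

The geometry of the saddle point comes next. The optimised structure has C5-C8 at 2.23 Å at the transition state. The forecast of 2.18 Å for C5-C8 proved 0.05 Å too short, which counts as a hit. At the fluorinated carbon, the structure has C4-C3 at 2.33 Å. The forecast of 2.33 Å for C4-C3 proved exactly right, which counts as a hit. For comparison, the path closes with C5-C8 at 1.54 Å at the product end of the path and C4-C3 at 1.53 Å.

By bond order is meant the Wiberg bond order in the IAO basis, by charge the IAO charge, at B3LYP-D3(BJ)/def2-SVP. Partner A has given up 0.15 e of charge at the transition state, and partner B has taken up 0.15 e of charge at the transition state. The two forming bonds show a C5-C8 bond order of 0.35 at the transition state and a C4-C3 bond order of 0.29. The bonds of the diene chain show a C2-C6 bond order of 1.36, a C5-C2 bond order of 1.51 and a C6-C4 bond order of 1.48. The double bond of partner B shows a C8-C3 bond order of 1.47. C5-C8 has covered 35% of the way to its product bond order, and C4-C3 has covered 29% of the way to its product bond order. On average the two forming bonds stand at 32% of their change in bond order, with a synchronicity of 0.90 at the transition state. The blind forecast that the transition state would be early holds: this is an early transition state.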